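`F[CH:2](F)[N+:1]#[C-:6]`

One atom separates these two structures: the hydrogen on C2 of the difluoromethyl member, `[C-:6]#[N+:1][CH:2](F)F`, is a fluorine on C2 of the trifluoromethyl member, `[C-:6]#[N+:1][C:2](F)(F)F`. Everything else is the same. Each molecule is an isocyanide, drawn with a positive charge on N1 and a negative charge on C6, and each rearranges to a nitrile, `N#CC(F)F` and `N#CC(F)(F)F` in the same order. With labels, the difluoromethyl step is `F[CH:2](F)[N+:1]#[C-:6]>>F[CH:2](F)[C:6]#[N:1]` and the trifluoromethyl step is `F[C:2](F)(F)[N+:1]#[C-:6]>>F[C:2](F)(F)[C:6]#[N:1]`. In both, C2 moves from N1 to C6: C2-N1 breaks, C2-C6 forms, and the drawn charges are gone in the product. The group that varies is thus no distant neighbour. The atom that changes partners carries the swap itself, on the very carbon that loses one bond and gains another.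

Three things are open. How high is the barrier for each member? How far have C2-N1 and C2-C6 each come at the transition state? Where does each step end?

Start with the barrier. Barriers are counted from the reactant at its lowest located minimum; unless something else is named they are given in electronic energy, in the gas phase, at ωB97M-V/def2-TZVP//B3LYP-D3(BJ)/def2-SVP. Set side by side, going from the trifluoromethyl member to the difluoromethyl member lowers the barrier in electronic energy above the reactant at its lowest located minimum at ωB97M-V/def2-TZVP//B3LYP-D3(BJ)/def2-SVP in the gas phase by 4.1 kcal/mol, from 48.3 kcal/mol to 44.2 kcal/mol.

Now the transition state of each member. The swap sits on C2, and the bond to look at next is C2-N1, the one that C2 has to give up. Then comes C2-C6, the one that C2 has to make. The bond orders are of Wiberg's kind, in the IAO basis, at B3LYP-D3(BJ)/def2-SVP. Bond by bond, the two members are about the same in the mean share of their change in bond order that the two forming and breaking bonds have made, the share of its change in bond order that C2-C6 has made, the share of its change in bond order that C2-N1 has made and the synchronicity, all at the transition state. Along the path from isocyanide to nitrile, the transition state is central in both members.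

Then the end of the step. Each member finishes at its nitrile, with C2 bonded to C6 and N1 carrying nothing else. For these two nitriles and their isocyanides, the reaction energy in electronic energy between the separate, relaxed molecules of the two sides at ωB97M-V/def2-TZVP//B3LYP-D3(BJ)/def2-SVP in the gas phase for the trifluoromethyl member, -11.9 kcal/mol, and that for the difluoromethyl member, -12.1 kcal/mol, are about the same.

How does the same pair of barriers look from the calculation that produced the geometries?

The barrier in electronic energy above the reactant at its lowest located minimum at B3LYP-D3(BJ)/def2-SVP in the gas phase for the trifluoromethyl member, 54.0 kcal/mol, is higher than that for the difluoromethyl member, 49.2 kcal/mol.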